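`CC(=O)c1ccc([C@H:2]2[CH2:1][C:9](=O)[N:4]2C)cc1`

Bonds. I start there. C1-C9 breaks. C2-N4 breaks. C1-C2 rises to a double bond. N4-C9 rises to a double bond. That is the whole change, so I check it against the drawing of `CC(=O)c1ccc([C@H:2]2[CH2:1][C:9](=O)[N:4]2C)cc1`. The ring has four atoms. The aryl ring with its acetyl group stays on C2. The methyl group stays on N4, and the carbonyl oxygen stays on C9. C1 and C2 end up in `C=Cc1ccc(C(C)=O)cc1`. N4 and C9 end up in `CN=C=O`.

As drawn, from left to right, this step is a [2+2] cycloreversion of a beta-lactam to an alkene and an isocyanate.

One saddle point, then. I want a number for it, and I have to pin down what that number means. Which kind of energy do I count? From which starting point do I count it? And how far apart do different levels of theory stand on the same structures? I take these in turn, and I fix the convention now.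

What follows is electronic energy at ωB97M-V/def2-TZVP on geometries from B3LYP-D3(BJ)/def2-SVP in the gas phase wherever nothing else is named, with each barrier counted from the reactant at its lowest located minimum.

For this saddle point the calculation finds a barrier of 54.0 kcal/mol in electronic energy above the reactant at its lowest located minimum at ωB97M-V/def2-TZVP//B3LYP-D3(BJ)/def2-SVP in the gas phase. That is my reference number, and I move on.

Now I keep every structure as it is and change the level alone. The barrier in electronic energy above the reactant at its lowest located minimum in the gas phase, always with the saddle point and the minima on both sides as optimised at B3LYP-D3(BJ)/def2-SVP, comes to 49.1 kcal/mol at B3LYP-D3(BJ)/def2-SVP, 53.0 kcal/mol at M06-2X/6-311+G(d,p), 55.9 kcal/mol at PBE0-D3(BJ)/def2-SVP, 54.8 kcal/mol at ωB97X-D/def2-TZVP and 54.0 kcal/mol at ωB97M-V/def2-TZVP.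

Next I compare each level with the one that built the geometries. I begin with the Minnesota functional. Set against B3LYP-D3(BJ)/def2-SVP, M06-2X/6-311+G(d,p)//B3LYP-D3(BJ)/def2-SVP raises the barrier, counted from the reactant at its lowest located minimum, by 3.9 kcal/mol, both in electronic energy in the gas phase. I keep the same reference for the next comparison. Set against B3LYP-D3(BJ)/def2-SVP, PBE0-D3(BJ)/def2-SVP//B3LYP-D3(BJ)/def2-SVP raises the barrier, counted from the reactant at its lowest located minimum, by 6.8 kcal/mol, both in electronic energy in the gas phase. One comparison remains, and I write it down too. Set against B3LYP-D3(BJ)/def2-SVP, ωB97X-D/def2-TZVP//B3LYP-D3(BJ)/def2-SVP raises the barrier, counted from the reactant at its lowest located minimum, by 5.7 kcal/mol, both in electronic energy in the gas phase.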